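How high is the barrier of the step `CC(C)[C:4]1=[CH:7][CH2:6][C:5](=[O:3])[C@@H:8]1C>>CC(C)/[C:4]([CH:7]=[CH2:6])=[CH:8]\C.[C-:5]#[O+:3]`, and what does the word barrier stand for there?

The ketone is a five-membered ring. Its carbonyl carbon C5 carries O3 and is bonded to the methylene carbon C6 and to C8, which bears a methyl group. C8 is bonded to C4, which bears the isopropyl group and a double bond to C7, and C7 is bonded to C6.

The step drawn here, read from left to right, is a cheletropic loss of carbon monoxide from a cyclic ketone to a diene.

Reading across the arrow, C6-C5 and C8-C5 break, and C5 leaves with O3 as carbon monoxide. C6-C7 rises to a double bond, C4-C8 rises to a double bond, and C7-C4 drops to a single bond.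

The forecaster reasoned that two carbon-carbon single bonds would be stretched at the saddle point while the new pi bonds and the triple bond of carbon monoxide would be only partly formed. It expected the methyl group on C8 and the isopropyl group on C4 to help only modestly, and it thought the barrier should sit a little below that of an unsubstituted ring. The forecaster reasoned that the step would trade two carbon-carbon single bonds for one further pi bond, conjugation in the diene and the very strong bond of carbon monoxide. It expected the single bonds lost to be worth more than the bonding gained, so the step should be uphill in electronic energy.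

The answer now needs numbers. The level is ωB97M-V/def2-TZVP//B3LYP-D3(BJ)/def2-SVP in the gas phase and the energies are given in electronic energy, unless something else is named; a barrier is counted from the reactant at its lowest located minimum. The calculation gives a barrier of 56.6 kcal/mol in electronic energy above the reactant at its lowest located minimum at ωB97M-V/def2-TZVP//B3LYP-D3(BJ)/def2-SVP in the gas phase. The blind forecast of 47.0 kcal/mol for the barrier in electronic energy above the reactant at its lowest located minimum at ωB97M-V/def2-TZVP//B3LYP-D3(BJ)/def2-SVP in the gas phase came out 9.6 kcal/mol too low.

This one saddle point carries further numbers, one for each kind of energy. Next in the series stands a barrier of 54.0 kcal/mol in electronic energy with zero-point energy above the reactant at its lowest located minimum at ωB97M-V/def2-TZVP//B3LYP-D3(BJ)/def2-SVP in the gas phase. Then comes a barrier of 54.5 kcal/mol in enthalpy above the reactant at its lowest located minimum at ωB97M-V/def2-TZVP//B3LYP-D3(BJ)/def2-SVP in the gas phase.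

The free energy of activation is the difference in Gibbs free energy between the saddle point and the reactant. Its values start with a barrier of 53.4 kcal/mol in free energy (harmonic, 1 atm) above the reactant at its lowest located minimum at ωB97M-V/def2-TZVP//B3LYP-D3(BJ)/def2-SVP in the gas phase and a barrier of 53.4 kcal/mol in free energy (harmonic, 1 M) above the reactant at its lowest located minimum at ωB97M-V/def2-TZVP//B3LYP-D3(BJ)/def2-SVP in the gas phase. The other two values are a barrier of 53.4 kcal/mol in free energy (low modes after Grimme, 1 atm) above the reactant at its lowest located minimum at ωB97M-V/def2-TZVP//B3LYP-D3(BJ)/def2-SVP in the gas phase and a barrier of 53.4 kcal/mol in free energy (low modes after Grimme, 1 M) above the reactant at its lowest located minimum at ωB97M-V/def2-TZVP//B3LYP-D3(BJ)/def2-SVP in the gas phase.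

The same geometries serve for the next question, how the barrier moves with the method. With the saddle point and the minima on both sides kept as optimised at B3LYP-D3(BJ)/def2-SVP, the barrier in electronic energy above the reactant at its lowest located minimum in the gas phase comes to 53.7 kcal/mol at B3LYP-D3(BJ)/def2-SVP, 51.7 kcal/mol at B3LYP-D3(BJ)/6-31G(d), 54.3 kcal/mol at M06-2X/def2-TZVP, 57.2 kcal/mol at PBE0-D3(BJ)/def2-TZVP and 56.6 kcal/mol at ωB97M-V/def2-TZVP. Taken one at a time, going from B3LYP-D3(BJ)/def2-SVP to B3LYP-D3(BJ)/6-31G(d)//B3LYP-D3(BJ)/def2-SVP, in electronic energy in the gas phase, lowers the barrier, counted from the reactant at its lowest located minimum, by 2.0 kcal/mol. Likewise, going from B3LYP-D3(BJ)/def2-SVP to M06-2X/def2-TZVP//B3LYP-D3(BJ)/def2-SVP, in electronic energy in the gas phase, moves the barrier, counted from the reactant at its lowest located minimum, by 0.6 kcal/mol, which counts as about the same. The third comparison is plain as well: going from B3LYP-D3(BJ)/def2-SVP to PBE0-D3(BJ)/def2-TZVP//B3LYP-D3(BJ)/def2-SVP, in electronic energy in the gas phase, raises the barrier, counted from the reactant at its lowest located minimum, by 3.5 kcal/mol.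

What remains is where the step leads. The path itself ends at a reaction energy of 25.4 kcal/mol in electronic energy between the minima at the two ends of the path at ωB97M-V/def2-TZVP//B3LYP-D3(BJ)/def2-SVP in the gas phase. Beside it stands a reaction energy of 28.9 kcal/mol in electronic energy between the minima at the two ends of the path at B3LYP-D3(BJ)/def2-SVP in the gas phase. For the two products apart, the calculation finds a reaction energy of 29.3 kcal/mol in electronic energy between the separate, relaxed molecules of the two sides at ωB97M-V/def2-TZVP//B3LYP-D3(BJ)/def2-SVP in the gas phase. The blind forecast of 17.0 kcal/mol for the reaction energy in electronic energy between the separate, relaxed molecules of the two sides at ωB97M-V/def2-TZVP//B3LYP-D3(BJ)/def2-SVP in the gas phase came out 12.3 kcal/mol too low.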